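In `COC(=O)[C@@:4]12C[C@@H](C3CC3)[C@@H:9]([CH:3]=[CH:2]1)[O:5][C:6]2=O>>COC(=O)[C:4]1=[CH:2][CH:3]=[CH:9][C@H](C2CC2)C1.O=[C:6]=[O:5]`, the bonds to be broken are C4-C6 and C9-O5, and no bond has to be made between two atoms that were unbonded. As drawn, from left to right, this step is a retro-Diels-Alder loss of carbon dioxide from the bicyclic adduct of a 2-pyrone and an alkene. The reactant, `COC(=O)[C@@:4]12C[C@@H](C3CC3)[C@@H:9]([CH:3]=[CH:2]1)[O:5][C:6]2=O`, is a bicyclic lactone whose bridgehead atoms are C4 and C9. Each ring of this skeleton is six-membered. One bridge is the alkene unit C2 and C3, with one hydrogen on each carbon and a double bond between them. The second is the lactone unit, in which C6 is bonded to C4 and O5 is bonded to C9; C6 also carries a carbonyl oxygen. The third is a pair of saturated carbons, a methylene carbon on C4 and, on C9, a carbon that bears a cyclopropyl group and one hydrogen. C4 also carries the methyl ester group, and C9 carries one hydrogen. Two molecules stand on the product side. The larger one, `COC(=O)[C:4]1=[CH:2][CH:3]=[CH:9][C@H](C2CC2)C1`, is a methyl ester of a cyclohexadiene, with a six-membered carbocycle. The other, `O=[C:6]=[O:5]`, is carbon dioxide, in which C6 stands between O5 and its carbonyl oxygen. O5-C6 rises to a double bond. In the carbocycle, C4-C2 rises to a double bond, C3-C9 rises to a double bond, and C2-C3 drops to a single bond. The ester group on C4 now stands on one end of the diene, and C9 is the other end. Reaction energies are differences between the separate, relaxed molecules of the two sides; the comparison is of electronic energies in the gas phase; only the level of the energy changes: the geometries are those of B3LYP-D3(BJ)/def2-SVP. This step's reaction energy is -8.3 kcal/mol at B3LYP-D3(BJ)/def2-SVP and -5.6 kcal/mol at ωB97M-V/def2-TZVP: a shift of +2.7 kcal/mol. Within the class, over 384 counted steps, shifts run from +0.7 kcal/mol to +2.7 kcal/mol in eight cases of ten, with a median of +1.5 kcal/mol; this step is among those counted and lies at the upper end of that span. For a further step in this class, the reaction energy at ωB97M-V/def2-TZVP is estimated as the one at B3LYP-D3(BJ)/def2-SVP plus 1.5 kcal/mol; the margin is 1.2 kcal/mol (how far the span above reaches from its median); what the margin covers is the shift's spread among the counted steps, not the error of either level. Applied to this step, the rule turns -8.3 kcal/mol into -6.8 kcal/mol (plus 1.5 kcal/mol); the value computed at ωB97M-V/def2-TZVP is -5.6 kcal/mol, a gap of 1.2 kcal/mol, inside the margin.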